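Study notes: one ylide, five alkynes. Start with the drawing: `C/[N+:8]([CH2-:3])=[CH:9]/[C:2](C)=[O:4].FC(F)(F)OC[C:7]#[CH:10]>>C[N:8]1[CH2:3][C:7](COC(F)(F)F)=[CH:10][C@@H:9]1[C:2](C)=[O:4]`. That is the trifluoromethoxy member, and the partner shared by all five members is `C/[N+:8]([CH2-:3])=[CH:9]/[C:2](C)=[O:4]`. Go round it atom by atom. N8 carries a methyl group, a single bond to the methylene end C3 and a double bond to C9. N8 bears the formal positive charge and C3 the formal negative one. C9 carries one hydrogen and the acetyl group, whose carbonyl carbon is C2.

The alkyne side is just as easy to read. C10 is the terminal carbon and carries a hydrogen, and C7 is the inner carbon and carries the chain. The labels C3, C7, C9 and C10 mean the same atoms in all five members.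

What comes out is `C[C:2](=[O:4])[C@H:9]1[CH:10]=[C:7](COC(F)(F)F)[CH2:3][N:8]1C`, drawn with a five-membered ring of four carbons and one nitrogen. Two bonds form in every member: C9-C10 and C3-C7. The triple bond of the alkyne is drawn as a double bond inside the ring, between C7 and C10, and the N8-C9 double bond becomes a single bond. N8 and C3 carry no formal charge in the product. C9 is drawn as a stereocentre, with its hydrogen, the acetyl group, N8 and C10 around it. C7 keeps the chain.

Now what differs. Every alkyne has a methylene on C7, and the varied group hangs on that methylene. So none of the five groups touches a reacting atom directly. Sort them by the atom bound to the methylene.

Oxygen comes first, in two members: `C#CCOC(F)(F)F` has the trifluoromethoxy group and `C#CCOC(=O)OC` has the methoxycarbonyloxy group. A ring carbon comes next, also in two: `C#CCc1ccoc1` has the 3-furyl group, joined at a ring carbon with no ring oxygen beside it, and `C#CCc1ncco1` has the oxazol-2-yl group, joined at the ring carbon between the ring oxygen and the ring nitrogen. A saturated carbon stands there in the fifth: `C#CCCOC` has the methoxymethyl group, with one carbon between that methylene and the ether oxygen.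

What could be guessed from these drawings alone? The forecaster reasoned that the ranking would be decided by what stands beyond C7. It assumed that the ylide would act mostly as the electron-rich partner. The forecaster reasoned that anything draining density from the alkyne through the methylene would lower the barrier. The trifluoromethoxy member was expected to have the lowest barrier, as the strongest inductive acceptor. The methoxycarbonyloxy member should come next, with an oxygen that would withdraw slightly less. The oxazol-2-yl ring should still pull modestly through the methylene, and that would put its member in the middle. The forecaster thought that the 3-furyl ring would donate slightly and would barely activate the alkyne. The methoxymethyl member was expected to behave as a plain alkyl-substituted alkyne and to have the highest barrier.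

On to the energies. Unless something else is named, barriers are counted from the separated molecules and given in electronic energy, in the gas phase, at ωB97M-V/def2-TZVP//B3LYP-D3(BJ)/def2-SVP. The blind forecast that the barriers would rise in the order the trifluoromethoxy member, the methoxycarbonyloxy member, the oxazol-2-yl member, the 3-furyl member and the methoxymethyl member holds as far as the calculation tells them apart: in rising order of the barrier in electronic energy above the separated molecules at ωB97M-V/def2-TZVP//B3LYP-D3(BJ)/def2-SVP in the gas phase: the trifluoromethoxy member, 2.6 kcal/mol, and the methoxycarbonyloxy member, 2.9 kcal/mol, about the same; the oxazol-2-yl member, 4.6 kcal/mol, and the 3-furyl member, 5.3 kcal/mol, about the same; the methoxymethyl member, 8.5 kcal/mol. Across the five, the calculation leaves a range of 5.9 kcal/mol between the lowest and the highest value of the barrier in electronic energy above the separated molecules at ωB97M-V/def2-TZVP//B3LYP-D3(BJ)/def2-SVP in the gas phase in the series.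

Next the reaction energies, group by group as sorted above. Starting with the oxygen-linked pair, the calculation finds a reaction energy for the trifluoromethoxy member of -74.7 kcal/mol in electronic energy between the separate, relaxed molecules of the two sides at ωB97M-V/def2-TZVP//B3LYP-D3(BJ)/def2-SVP in the gas phase. Its partner in that group has a reaction energy for the methoxycarbonyloxy member of -74.0 kcal/mol in electronic energy between the separate, relaxed molecules of the two sides at ωB97M-V/def2-TZVP//B3LYP-D3(BJ)/def2-SVP in the gas phase. One ring-bearing alkyne comes with a reaction energy for the oxazol-2-yl member of -73.2 kcal/mol in electronic energy between the separate, relaxed molecules of the two sides at ωB97M-V/def2-TZVP//B3LYP-D3(BJ)/def2-SVP in the gas phase. The other ring-bearing alkyne has a reaction energy for the 3-furyl member of -72.7 kcal/mol in electronic energy between the separate, relaxed molecules of the two sides at ωB97M-V/def2-TZVP//B3LYP-D3(BJ)/def2-SVP in the gas phase. The saturated chain ends the list with a reaction energy for the methoxymethyl member of -69.7 kcal/mol in electronic energy between the separate, relaxed molecules of the two sides at ωB97M-V/def2-TZVP//B3LYP-D3(BJ)/def2-SVP in the gas phase.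

Does the reaction energy go along with the barrier here?

Among the five members, in every pair that differs in both, the lower barrier in electronic energy above the separated molecules at ωB97M-V/def2-TZVP//B3LYP-D3(BJ)/def2-SVP in the gas phase goes with the lower reaction energy between the separate, relaxed molecules of the two sides; in one further pair the barrier differs though the reaction energy does not.

Now the length of C3-C7 at the transition state. In rising order of the length of C3-C7 at the transition state: the methoxymethyl member, 2.26 Å, and the oxazol-2-yl member, 2.27 Å, and the 3-furyl member, 2.28 Å, about the same; the trifluoromethoxy member, 2.36 Å; the methoxycarbonyloxy member, 2.42 Å.

Does that distance go along with the barrier?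

Among the five members, in every pair that differs in both, the lower barrier in electronic energy above the separated molecules at ωB97M-V/def2-TZVP//B3LYP-D3(BJ)/def2-SVP in the gas phase goes with the longer C3-C7 distance at the transition state; in two further pairs the barrier differs though that distance does not.

Now the bond orders at those same saddle points. Bond orders are Wiberg bond orders in the IAO basis, at B3LYP-D3(BJ)/def2-SVP. The transition state is early in all five members. On how evenly the two forming bonds move, in rising order of the synchronicity at the transition state: the methoxymethyl member, 0.82, and the 3-furyl member, 0.83, and the oxazol-2-yl member, 0.83, about the same; the trifluoromethoxy member, 0.93, and the methoxycarbonyloxy member, 0.97, about the same.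

Take the oxygen-linked pair on its own. At the transition state of the trifluoromethoxy member, C3-C7 and C9-C10 are about equally far along, and the two forming bonds have made 23% of their change in bond order on average at the transition state of the trifluoromethoxy member. At the transition state of the methoxycarbonyloxy member, C3-C7 and C9-C10 are about equally far along, and the two forming bonds have made 23% of their change in bond order on average at the transition state of the methoxycarbonyloxy member.

Now the saturated chain: C9-C10 stands at 20% of its change in bond order at the transition state of the methoxymethyl member, and C3-C7 stands at 29% of its change in bond order. For the furan ring, C9-C10 stands at 20% of its change in bond order at the transition state of the 3-furyl member, and C3-C7 stands at 28% of its change in bond order. For the oxazole ring, C9-C10 stands at 20% of its change in bond order at the transition state of the oxazol-2-yl member, and C3-C7 stands at 28% of its change in bond order.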